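`CC(C)(C)/[CH:8]=[CH:5]/[CH2:4][O:6][CH:2]=[CH2:1]`

The tert-butyl group sits on C8, and C8 is one end of the double bond to C5. Next along the chain comes C4, a methylene carbon, and C4 is tied to O6. O6 carries the vinyl unit: C2 with its one hydrogen, then C1 as a bare methylene end. So the reactant `C=COC/C=C/C(C)(C)C` is an open-chain ether with one carbon-carbon double bond on each side of the oxygen. With labels: `CC(C)(C)/[CH:8]=[CH:5]/[CH2:4][O:6][CH:2]=[CH2:1]`. As drawn, the tert-butyl group and C4 stand trans across the double bond between C5 and C8. C5 and C2 each hold one hydrogen, and tert-butyl is the one substituent on the whole reacting chain.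

The step as a whole, labels included: `CC(C)(C)/[CH:8]=[CH:5]/[CH2:4][O:6][CH:2]=[CH2:1]>>CC(C)(C)[C@H:8]([CH2:1][CH:2]=[O:6])[CH:5]=[CH2:4]`. In this step, C1-C8 forms and O6-C4 breaks. C2-O6 rises to a double bond, and so does C4-C5. C1-C2 drops to a single bond, and so does C5-C8. At the saddle point the reacting atoms C1, C2, O6, C4, C5 and C8 form a ring of six atoms, in a boat shape.

What comes out is `C=C[C@@H](CC=O)C(C)(C)C`, with labels `CC(C)(C)[C@H:8]([CH2:1][CH:2]=[O:6])[CH:5]=[CH2:4]`. O6 is now the oxygen of an aldehyde, with C2 as its carbon, and C1 is a methylene carbon between C2 and C8. C5 and C4 now make up a terminal vinyl group, with C4 as the methylene end, attached to C8 through C5. The tert-butyl group stays on C8, which now holds four different groups: hydrogen, tert-butyl, the C1 arm ending in the aldehyde, and the vinyl group. C8 is therefore a stereocentre, and the product is drawn with one configuration there.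

For this reaction's class there is a card, counted over 54 reactions that we computed ourselves; as drawn, each is a Claisen-type [3,3]-sigmatropic rearrangement of an allyl vinyl or allyl aryl ether, sulfide or amine, and each has a path that joins its two ends; all of them are computed here along the path that passes through a boat-shaped saddle point, start from a 6-substituted allyl vinyl ether, and vary in the (E) group on the end carbon of the allyl part. At ωB97M-V/def2-TZVP//B3LYP-D3(BJ)/def2-SVP in the gas phase, all energies are electronic; a barrier counts from the minimum at the reactant end of the path. On the card the middle eight tenths of the barriers run from 35.6 kcal/mol to 38.0 kcal/mol, around a median of 37.1 kcal/mol. The card's test on itself: each member is left out in turn and given the median of the others; the mean absolute error is 0.7 kcal/mol, and 93% of the estimates lie within two kcal/mol. The card's estimate for this reaction, made without it, comes to 37.1 kcal/mol. Calculated, the barrier is 37.5 kcal/mol. That lies inside the span of the card's middle eight tenths. The estimate is 0.4 kcal/mol too low; this miss is about as large as the card's mean error, 0.7 kcal/mol. At the saddle point, C1-C8: between 2.40 Å and 2.48 Å in eight of ten of the card's reactions, 2.45 Å by the card's estimate, 2.45 Å in the calculation; O6-C4: between 1.98 Å and 2.08 Å in eight of ten of the card's reactions, 2.03 Å by the card's estimate, 2.03 Å in the calculation. The saddle point is central, judged by how far the bond changes have come.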